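Student: If I only have the drawn structures of `N[CH:6]([N:7]=[O:3])[CH:4]=O>>N/[CH:6]=[N+:7](\[O-:3])[CH:4]=O`, how high would I put the barrier, and what does the transition state look like?

Tutor: Let us go through it the way a forecaster did who saw only the structures. The forecaster pictured a shift of the formyl group from one atom to its neighbour. It reasoned that the formyl carbon would be partly bonded to both neighbours on the way across.

What can be read from the drawing is simple enough. In the reactant `N[CH:6]([CH:4]=O)[N:7]=[O:3]` the carbon C6 carries an amino group, the nitroso group and the formyl group. In the product `N/[CH:6]=[N+:7](\[O-:3])[CH:4]=O` the formyl carbon sits on nitrogen. So C6-C4 breaks and C4-N7 forms. In the drawing C6-N7 rises to a double bond, and N7-O3 drops to a single bond, with a formal positive charge on N7 and a formal negative charge on O3. The reacting atoms C4, C6 and N7 make up a ring of three atoms at the saddle point.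

Now the reasoning toward the guesses. The forecaster argued that the amino group would support C6 while the formyl group leaves. It thought that the nitrogen lone pair could attack the formyl carbon readily. The forecaster judged that the product should lie below the reactant in energy. Against this it reasoned that the tight ring would cost energy, so it expected a barrier that is not small. For the geometry the forecaster assumed that both partial bonds would be stretched well beyond ordinary single bonds, and it expected the forming bond to be the longer of the two. The transition state should be central, in the forecaster's view.

So much for the structures alone; next the calculation. Begin with the geometry. The bond that has to go starts from C6-C4 measuring 1.53 Å at the reactant end of the path. The optimised saddle point has C6-C4 measuring 1.92 Å at the transition state. The forecast of 1.85 Å for C6-C4 came out 0.07 Å too short, which counts as a hit.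

Then the new bond, for which the saddle point shows C4-N7 measuring 1.88 Å. On this distance, the forecast of 1.95 Å for C4-N7 came out 0.07 Å too long, which counts as a hit. When the shift is complete, the structure has C4-N7 measuring 1.43 Å at the product end of the path.

Lengths are one view of a partial bond, and bond orders are another. A word on terms: by bond order is meant the Wiberg bond order in the IAO basis, by charge the IAO charge, at B3LYP-D3(BJ)/def2-SVP. The formyl carbon is tied to its two neighbours with a bond order of 0.40 for C6-C4 at the transition state and a bond order of 0.39 for C4-N7. The two bonds that only change their order stand at a bond order of 1.16 for C6-N7 and a bond order of 1.45 for N7-O3.

How far along is each of the two bonds that are made and broken? In the calculation C6-C4 stands at 59% of its change in bond order, while C4-N7 stands at 38% of its change in bond order. Put into one figure, on average the two forming and breaking bonds stand at 48% of their change in bond order. As to where the saddle point lies on the way from reactant to product, the blind forecast that the transition state would be central holds: the saddle point is central. About the course of the path, the path runs in one stage.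

You may also ask whether charge piles up on the atoms of the small ring. C6 goes from a charge of 0.00 e on C6 at the reactant end of the path to a charge of 0.08 e on C6 at the transition state. N7 goes from a charge of 0.07 e on N7 at the reactant end of the path to a charge of 0.03 e on N7 at the transition state. For the formyl carbon the calculation has a charge of 0.26 e on C4 at the reactant end of the path and a charge of 0.26 e on C4 at the transition state.

Only now do we need energies, and they need a convention: barriers are counted from the minimum at the reactant end of the path; unless something else is named they are given in electronic energy, in the gas phase, at ωB97M-V/def2-TZVP//B3LYP-D3(BJ)/def2-SVP. For the whole step the computed result is a -20.0 kcal/mol reaction energy in electronic energy between the minima at the two ends of the path at ωB97M-V/def2-TZVP//B3LYP-D3(BJ)/def2-SVP in the gas phase.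

That leaves your main question, the height of the climb. With the functional used for the geometry one obtains a barrier of 16.3 kcal/mol in electronic energy above the minimum at the reactant end of the path at B3LYP-D3(BJ)/def2-SVP in the gas phase. A second functional yields a barrier of 19.0 kcal/mol in electronic energy above the minimum at the reactant end of the path at M06-2X/def2-TZVP//B3LYP-D3(BJ)/def2-SVP in the gas phase. The third functional comes out with a barrier of 20.3 kcal/mol in electronic energy above the minimum at the reactant end of the path at ωB97M-V/def2-TZVP//B3LYP-D3(BJ)/def2-SVP in the gas phase. For this quantity, the blind forecast of 29.0 kcal/mol for the barrier in electronic energy above the minimum at the reactant end of the path at ωB97M-V/def2-TZVP//B3LYP-D3(BJ)/def2-SVP in the gas phase came out 8.7 kcal/mol too high.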